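Start with what sits on the atoms that react. The first partner is `[CH:2]#[N+:4][CH2-:8]`, a three-atom chain. C2 at one end carries a single hydrogen and is triple-bonded to N4, which has the formal plus charge. C8 at the other end is a methylene with the formal minus charge. The second partner is the alkyne `CC(=O)OC[C:6]#[C:9]C`. C9 carries a plain methyl group. C6 carries an acetoxymethyl group: a methylene, then an oxygen, then an acetyl group. The ester sits one methylene away from the triple bond, and each alkyne carbon has one carbon substituent.

The two ends of the chain have to bond to the two alkyne carbons, and there are two ways to pair them up. Path 2 is `[CH:2]#[N+:4][CH2-:8].CC(=O)OC[C:6]#[C:9]C>>CC(=O)OC[C:6]1=[C:9](C)[CH2:8][N:4]=[CH:2]1`. There C2-C6 and C8-C9 form, and the methylene C8 ends up next to the methyl-bearing carbon. Path 1 leads to `CC(=O)OC[C:6]1=[C:9](C)[CH:2]=[N:4][CH2:8]1`. There C2-C9 and C8-C6 form, and the methylene C8 ends up next to the carbon with the acetoxymethyl group. Each product, as drawn, holds a five-membered ring with one nitrogen in it. The two products are isomers, and a chemist at the drawing board would want to know which of them to plan around.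

The forecaster reasoned, probably mistakenly, that C8 would be the strongly nucleophilic end of the chain and C2 the comparatively electrophilic end; in a simple nitrile ylide like this one, the nucleophilic end is usually the nitrile carbon, C2. On the forecaster's premise, the question would then be which alkyne carbon C8 should seek. The forecaster reasoned that neither substituent was conjugated with the triple bond. It reasoned that the ester oxygen would pull weakly through one methylene and make C6 slightly more positive, which would favour C8 attacking C6 on path 1; that polarity is probably mistaken too, as such a pull tends to leave the far carbon, C9, the more positive one. The forecaster thought that the acetoxymethyl group was somewhat larger than methyl, which would push C8 towards C9 on path 2. The forecaster judged that these two weak biases would pull in opposite directions and that the two barriers would be effectively the same.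

Unless something else is named, an energy here is an electronic energy at ωB97M-V/def2-TZVP on geometries from B3LYP-D3(BJ)/def2-SVP in the gas phase, and a barrier is counted from the separated molecules. On the two barriers, the blind forecast that the two barriers would come out about the same holds: the barrier in electronic energy above the separated molecules at ωB97M-V/def2-TZVP//B3LYP-D3(BJ)/def2-SVP in the gas phase on path 2, 9.0 kcal/mol, and that on path 1, 9.4 kcal/mol, are about the same.

Now for the saddle points themselves, and how far apart the reacting ends still stand there. By bond order is meant the Wiberg bond order in the IAO basis, at B3LYP-D3(BJ)/def2-SVP. Path 2 reaches its saddle point with 2.45 Å for C2-C6 and 2.42 Å for C8-C9 at the transition state of path 2. In that structure, at the transition state of path 2, C8-C9 and C2-C6 are about equally far along.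

On path 1 the ends are paired the other way round, and the saddle point has 2.41 Å for C2-C9 and 2.50 Å for C8-C6 at the transition state of path 1. Side by side, C8-C6 at the transition state of path 1, 2.50 Å, is longer than C2-C9, 2.41 Å. Read by bond order, C2-C9 and C8-C6 are about equally far along at the transition state of path 1.

Next, the gap between the two climbs. The barrier in electronic energy above the separated molecules at ωB97M-V/def2-TZVP//B3LYP-D3(BJ)/def2-SVP in the gas phase of path 1 and that of path 2 lie 0.4 kcal/mol apart, which counts as about the same. Path 2 and path 1 lie too close to name a winner.

What can be said about the two saddle points beyond that? How far along are the forming bonds? The mean share of their change in bond order that the two forming bonds have made at the transition state of path 2, 20%, and that at the transition state of path 1, 20%, are about the same, and the transition state is early in both paths. How evenly do the two new bonds grow on each path? The synchronicity at the transition state of path 2, 0.92, is smaller than that at the transition state of path 1, 0.98.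

And what about the two rings at the end of the paths? They differ only in where the methyl and acetoxymethyl groups stand relative to the nitrogen. For the products, the reaction energy in electronic energy between the separate, relaxed molecules of the two sides at ωB97M-V/def2-TZVP//B3LYP-D3(BJ)/def2-SVP in the gas phase on path 2, -96.4 kcal/mol, and that on path 1, -95.7 kcal/mol, are about the same.

As a last look at the two barriers, the barrier in electronic energy above the separated molecules at B3LYP-D3(BJ)/def2-SVP in the gas phase on path 2, 6.9 kcal/mol, and that on path 1, 7.1 kcal/mol, are about the same.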